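Question: for the addition of `C[Si](C)(C)[N:3]=[N+:4]=[N-:2]` to `[CH2:1]=[CH:6]C(=O)OC`, follow the bond changes along the reaction path and say where the transition state lies and what its barrier is.

The reacting atoms form a ring of five: C1 and C6 of the alkene, and N3, N4 and N2 of the azide. With labels the reaction is `C[Si](C)(C)[N:3]=[N+:4]=[N-:2].COC(=O)[CH:6]=[CH2:1]>>COC(=O)[C@@H:6]1[N:2]=[N:4][N:3]([Si](C)(C)C)[CH2:1]1`. N3 is the nitrogen that carries the trimethylsilyl group, N4 is the middle nitrogen with the formal positive charge, and N2 is the terminal nitrogen with the formal negative charge. C1 is the methylene end of the alkene, and C6 is the carbon that bears the ester group. Two bonds form. N3-C1 is a new bond from the silylated nitrogen to the methylene carbon. N2-C6 is a new bond from the terminal nitrogen to the carbon next to the ester. Inside the ring, C1-C6 drops to a single bond, and N3-N4 drops to a single bond as well. The product `COC(=O)[C@H]1CN([Si](C)(C)C)N=N1` is a ring of five atoms, with one nitrogen-nitrogen double bond left in it and no formal charges.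

Three things are open. Does the path run through an intermediate or in one go? Where on it does the transition state come? How far has each of the two new bonds come at a given point?

Two conventions are needed. On the bonds, by bond order is meant the Wiberg bond order in the IAO basis, by charge the IAO charge. On the energies, what follows is electronic energy at B3LYP-D3(BJ)/def2-SVP in the gas phase wherever nothing else is named, with each barrier counted from the complex of the two partners.

As to the form of the path, the path has a single stage. The place to look next is the middle of the path, at the two gaps between nitrogen and carbon. 50% into the stretch of the path in which the bonds change, the electronic energy at B3LYP-D3(BJ)/def2-SVP in the gas phase stands at 21.8 kcal/mol above the complex of the two partners; N3-C1 is 1.97 Å long (bond order 0.48), N2-C6 is 2.19 Å long (0.36).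

Where is the saddle point relative to this point? In the calculation, the transition state comes at 49% of the stretch of the path in which the bonds change, and judged by how far the bond changes have come, the transition state is central.

What can be said on the pace of each new bond? For the bond at the methylene end, N3-C1 reaches half of its change at 51% of the stretch of the path in which the bonds change. For the bond at the ester-bearing carbon, N2-C6 reaches half of its change at 60% of that stretch.

The height of the saddle point comes next. The path itself has a barrier of 21.9 kcal/mol in electronic energy above the complex of the two partners at B3LYP-D3(BJ)/def2-SVP in the gas phase. A single-point energy on the same geometries yields a barrier of 24.2 kcal/mol in electronic energy above the complex of the two partners at ωB97M-V/def2-TZVP//B3LYP-D3(BJ)/def2-SVP in the gas phase.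

What remains is the product end, where the ring is closed and the same two distances are to be read again. 100% into the stretch of the path in which the bonds change, the electronic energy at B3LYP-D3(BJ)/def2-SVP in the gas phase stands at 4.7 kcal/mol below the complex of the two partners; N3-C1 is 1.51 Å long (bond order 0.95), N2-C6 is 1.63 Å long (0.89).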